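`C[C:7](N[O:2][CH:9]=O)=[CH2:1]`

Let us draw the ring in which the bonds change: at the saddle point the reacting atoms C1, C7, O2 and C9 form a ring of four atoms. We start from `C[C:7](N[O:2][CH:9]=O)=[CH2:1]`. C7 carries a methyl group, the nitrogen and the methylene end C1. The nitrogen is bonded to O2, and O2 holds the formyl carbon C9.

Now we read the product, `C[C@:7]1([CH2:1][CH:9]=O)N[O:2]1`. The formyl group has left the oxygen and sits on the former methylene carbon. In the language of labels, C9-O2 breaks and C9-C1 forms. C7-O2 forms as well, and that closes a small ring of C7, the nitrogen and O2 in the product. C7-C1 drops to a single bond. The whole step on the board is `C[C:7](N[O:2][CH:9]=O)=[CH2:1]>>C[C@:7]1([CH2:1][CH:9]=O)N[O:2]1`.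

What do we want to know? How high is the saddle point above the reactant minimum, and how does that number differ when we ask other levels of theory about these structures? Before we write any energy we fix our convention: unless something else is named, an energy here is an electronic energy at B3LYP-D3(BJ)/def2-SVP in the gas phase, and a barrier is counted from the minimum at the reactant end of the path.

The saddle point and the two minima beside it were optimised once, and every further level is a single point on those structures. We take the levels by their names, the two small-basis ones and then the two with the triple-zeta basis: keeping the structures of the saddle point and of the minima on both sides as B3LYP-D3(BJ)/def2-SVP gave them, the barrier in electronic energy above the minimum at the reactant end of the path in the gas phase is 65.4 kcal/mol at B3LYP-D3(BJ)/def2-SVP, 66.4 kcal/mol at B3LYP/def2-SVP, 67.3 kcal/mol at M06-2X/def2-TZVP and 64.1 kcal/mol at ωB97M-V/def2-TZVP.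

The reaction energies get their own corner of the board. At the geometry's own level we write down a 17.9 kcal/mol reaction energy in electronic energy between the minima at the two ends of the path at B3LYP-D3(BJ)/def2-SVP in the gas phase. Beside it stands an 18.5 kcal/mol reaction energy in electronic energy between the minima at the two ends of the path at B3LYP/def2-SVP//B3LYP-D3(BJ)/def2-SVP in the gas phase. Next comes a 13.5 kcal/mol reaction energy in electronic energy between the minima at the two ends of the path at M06-2X/def2-TZVP//B3LYP-D3(BJ)/def2-SVP in the gas phase. The fourth entry is a 13.3 kcal/mol reaction energy in electronic energy between the minima at the two ends of the path at ωB97M-V/def2-TZVP//B3LYP-D3(BJ)/def2-SVP in the gas phase.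

That leaves the shifts of the barrier against the geometry's own level, in the same order. Set against B3LYP-D3(BJ)/def2-SVP, M06-2X/def2-TZVP//B3LYP-D3(BJ)/def2-SVP raises the barrier, counted from the minimum at the reactant end of the path, by 2.0 kcal/mol, both in electronic energy in the gas phase. Set against B3LYP-D3(BJ)/def2-SVP, ωB97M-V/def2-TZVP//B3LYP-D3(BJ)/def2-SVP lowers the barrier, counted from the minimum at the reactant end of the path, by 1.3 kcal/mol, both in electronic energy in the gas phase.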